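Student: What happens when nitrous oxide adds to this alkyne, and how high is the climb?

Tutor: Let us begin with the bonds that have to be made in `[N-:6]=[N+:4]=[O:3].COC(=O)c1ccc([C:8]#[CH:7])cc1>>COC(=O)c1ccc(-[c:8]2[n:6][n:4][o:3][cH:7]2)cc1`: O3-C7 and N6-C8 are the two that form, and no bond is drawn as breaking. On the left, O3, N4 and N6 stand in a chain of three atoms, joined by two double bonds, with the positive formal charge on N4 and the negative one on N6. C7 and C8 are the two carbons of the triple bond. C7 carries a hydrogen, and C8 carries a benzene ring with the ester group at the para position. Each end of the chain takes one carbon: O3 bonds to C7, and N6 bonds to C8. On the right, the product holds a five-membered ring. Walk around it and you meet O3, N4, N6, C8 and C7, and then O3 again. C8 still bears the benzene ring, and C7 still bears its hydrogen. So the chain of three atoms and the two carbons of the triple bond end up in one ring, and O3-N4, N4-N6 and C7-C8 are ring bonds there.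

The step drawn here, read from left to right, is a 1,3-dipolar cycloaddition of nitrous oxide to an alkyne.

To read the numbers, note that energies are given in electronic energy at B3LYP-D3(BJ)/def2-SVP in the gas phase and a barrier is counted from the complex of the two partners, unless something else is named. Likewise, bond orders are Wiberg bond orders in the IAO basis and charges are IAO charges. Along the path the bonds change in one stage.

Take the two pairs of atoms that have to join, O3 with C7 and N6 with C8. For these pairs, in the calculation, once 5% of the stretch of the path in which the bonds change lies behind, the electronic energy at B3LYP-D3(BJ)/def2-SVP in the gas phase has come to 20.0 kcal/mol above the complex of the two partners; O3-C7 measures 2.36 Å (bond order 0.08), N6-C8 measures 2.40 Å (0.08).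

Where does the transition state lie? The transition state is reached at 33% of the stretch of the path in which the bonds change.

How high is that transition state? The calculation gives a 28.5 kcal/mol barrier above the complex of the two partners, in electronic energy at B3LYP-D3(BJ)/def2-SVP in the gas phase, and beside it stands a 32.3 kcal/mol barrier above the complex of the two partners, in electronic energy at ωB97M-V/def2-TZVP//B3LYP-D3(BJ)/def2-SVP in the gas phase.

How far have the two forming bonds changed at the transition state? At the transition state the two forming bonds stand, on average, at 27% of their change in bond order; under 40% counts as early and over 60% as late, so it is early; the per cent of the stretch measures something else, the place on the way.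

Return now to O3-C7 and N6-C8: once 96% of the stretch of the path in which the bonds change lies behind, the electronic energy at B3LYP-D3(BJ)/def2-SVP in the gas phase has come to 30.1 kcal/mol below the complex of the two partners; O3-C7 measures 1.42 Å (bond order 1.09), N6-C8 measures 1.47 Å (1.13).

The point at 96% of that stretch is not the path's end: its energy stands 10.6 kcal/mol above the minimum at the product end of the path. The calculation finds a -40.7 kcal/mol reaction energy between the minima at the two ends of the path, in electronic energy at B3LYP-D3(BJ)/def2-SVP in the gas phase.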